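`N#Cc1cccc([N:4]=[N+:9]=[N-:3])c1.CO/[CH:2]=[CH:5]/C`

Ring to keep in view: five atoms, N4, N9 and N3 of the azide chain, plus C2 and C5 of the alkene. The reaction as drawn is `N#Cc1cccc([N:4]=[N+:9]=[N-:3])c1.CO/[CH:2]=[CH:5]/C>>CO[C@H:2]1[N:3]=[N:9][N:4](c2cccc(C#N)c2)[C@@H:5]1C`. The step drawn here, read from left to right, is a 1,3-dipolar cycloaddition of an azide to an alkene.

Reading the left side. In `N#Cc1cccc([N:4]=[N+:9]=[N-:3])c1`, N4 sits on the aryl ring, with the cyano group meta to it. N9 in the middle of the chain carries the formal positive charge, and N3 at the end of the chain carries the formal negative charge. In `C/[CH:5]=[CH:2]/OC`, C5-C2 is the double bond, with the methoxy group on C2 and the methyl group on C5, drawn trans across it.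

Now the bond bookkeeping. Two bonds form: N4-C5 and N3-C2. C5-C2 drops to a single bond, and N4-N9 drops to a single bond too. N9-N3 is drawn double on both sides. The drawn product `CO[C@H:2]1[N:3]=[N:9][N:4](c2cccc(C#N)c2)[C@@H:5]1C` is a five-membered ring of three nitrogens and two carbons. In that ring N4 keeps the aryl group and is bonded to C5 as well, C5 keeps the methyl group, and C2 keeps the methoxy group and is bonded to N3.

Three things to pull from the path: where the transition state lies, how high the climb is, and how far the bond changes have come there. Convention for these notes: what follows is electronic energy at B3LYP-D3(BJ)/def2-SVP in the gas phase, with each barrier counted from the complex of the two partners, wherever nothing else is named. For the bonds, the bond orders are of Wiberg's kind, in the IAO basis.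

Where does the transition state lie? The transition state comes at 42% of the stretch of the path in which the bonds change. Next the two gaps, N4 to C5 and N3 to C2: 42% into the stretch of the path in which the bonds change, the electronic energy at B3LYP-D3(BJ)/def2-SVP in the gas phase stands at 21.8 kcal/mol above the complex of the two partners; N4-C5 is 2.17 Å long (bond order 0.30), N3-C2 is 2.17 Å long (0.34).

How high is the climb? The calculation gives a barrier of 21.8 kcal/mol at B3LYP-D3(BJ)/def2-SVP in the gas phase, in electronic energy, above the complex of the two partners. Beside that stands a barrier of 26.9 kcal/mol at ωB97M-V/def2-TZVP//B3LYP-D3(BJ)/def2-SVP in the gas phase, in electronic energy, above the complex of the two partners.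

How far have the bond changes come at the transition state? Judged by how far the bond changes have come at the transition state, 34% on average (under 40% early, over 60% late), the transition state is early; the per cent of the stretch says where it lies on the way, which is another measure.

Along the path the bonds change in one stage. Then the same two bonds, N4-C5 and N3-C2, once more: 96% into the stretch of the path in which the bonds change, the electronic energy at B3LYP-D3(BJ)/def2-SVP in the gas phase stands at 10.0 kcal/mol below the complex of the two partners; N4-C5 is 1.62 Å long (bond order 0.87), N3-C2 is 1.58 Å long (0.90).

The path goes on beyond the point at 96% of that stretch: the energy there is still 11.4 kcal/mol above the minimum at the product end of the path. Across the step the calculation has a reaction energy of -21.4 kcal/mol at B3LYP-D3(BJ)/def2-SVP in the gas phase, in electronic energy, between the minima at the two ends of the path.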